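`CC[C:7](=[CH2:3])[CH:6]=[O:8].C1C[CH:4]=[CH:9]1>>CC[C:7]1=[CH:6][O:8][C@H:4]2CC[C@H:9]2[CH2:3]1`

`F[C:7](=[CH2:3])[CH:6]=[O:8].C1C[CH:4]=[CH:9]1>>F[C:7]1=[CH:6][O:8][C@@H:4]2CC[C@@H:9]2[CH2:3]1`

The two reactions shown share their class: either one, taken from left to right as drawn, is a hetero-Diels-Alder reaction of a heterodiene with an alkene.

Both reactions have cyclobutene on the left-hand side, its double bond between C4 and C9, beside a heterodiene, the chain of C3, C7, C6 and O8, with double bonds C3-C7 and C6-O8 joined by the single bond C7-C6. Each right-hand side is one bicyclic molecule, in which a six-membered ring of C3, C7, C6, O8, C4 and C9 shares the C9-C4 bond with the four-membered ring that came from cyclobutene. Two bonds are new on that side: C3-C9 closes between the methylene end of the heterodiene and one alkene carbon, and O8-C4 forms between the oxygen and the other alkene carbon. Three double bonds of the left-hand side are gone: C3-C7, C6-O8 and C9-C4 each drops to a single bond. C7-C6 rises to a double bond. The one changed group stands on C7: an ethyl group in the ethyl member, a fluorine atom in the fluoro member. On both sides of each reaction, that group sits on C7, an atom whose bonds change, and next to C3 and C6.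

For both members the reaction energy is taken between the separate, relaxed molecules of the two sides, right-hand side less left-hand side; the four reaction energies are electronic energies, computed for the gas phase; reaction energies are ranked with their signs, the more negative being the lower, and not ranked at 1.0 kcal/mol or less apart; structures are not part of the comparison: reactants and products are those optimised at B3LYP-D3(BJ)/def2-SVP for both levels. The ethyl member's reaction energy at M06-2X/def2-TZVP amounts to -33.9 kcal/mol, the fluoro member's to -36.2 kcal/mol: a difference of 2.3 kcal/mol, and the fluoro member lies lower. Taken at ωB97M-V/def2-TZVP, the reaction energy is -33.7 kcal/mol in the ethyl member's case and -35.3 kcal/mol in the fluoro member's; the two differ by 1.6 kcal/mol, with the fluoro member the lower. Run the fluoro member's reaction forwards and the ethyl member's backwards, on paper: the energy of that exchange is the fluoro member's reaction energy less the ethyl member's. Between M06-2X/def2-TZVP and ωB97M-V/def2-TZVP the shifts in reaction energy are +0.2 kcal/mol for the ethyl member, +0.9 kcal/mol for the fluoro member; the difference between the two changes by 0.7 kcal/mol, from -2.3 kcal/mol to -1.6 kcal/mol. The count for this class covers 112 pairs built from 141 reactions: a pair's difference changes by a median of 0.3 kcal/mol, against 0.5 kcal/mol for a reaction energy alone, both as sizes; in eight pairs out of ten the change is 0.5 kcal/mol or less; of 85 pairs with a lower member at M06-2X/def2-TZVP, that member is still the lower at ωB97M-V/def2-TZVP in 80, the other one in none, and the call is too close in 5; the pairs counted for the class include this pair. On a further pair from this class, the difference at M06-2X/def2-TZVP serves as the estimate at ωB97M-V/def2-TZVP, to within 0.5 kcal/mol eight times out of ten; in 80 of the 85 ranked pairs the lower member stays the same; a difference changes by 0.3 kcal/mol in the median, a reaction energy on its own shifts by 0.5 kcal/mol: more, though not twice as much; the accuracy of either level is not what these counts test. This pair: a change of 0.7 kcal/mol in the difference, outside the 0.5 kcal/mol that covers eight pairs in ten; the ranking is the same both times: the fluoro member lies lower at M06-2X/def2-TZVP and at ωB97M-V/def2-TZVP.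

How often such an estimate holds was counted on some computed cases of the class; for further cases it may hold less often.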